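Start with the ring of atoms where the bonds change: at the saddle point of `CC[N+:1](=[CH2:6])[O-:9].FC[C:3]#[CH:8]>>CC[N:1]1[CH2:6][CH:8]=[C:3](CF)[O:9]1` the reacting atoms form a ring of five, N1, C6, C8, C3 and O9. The step drawn here, read from left to right, is a 1,3-dipolar cycloaddition of a nitrone to an alkyne. I read the drawing the way I read any route. On the left, N1 carries the positive charge and O9 the negative one, C6 is a methylene end double-bonded to N1, and N1 also holds the ethyl group. C3 bears the fluoromethyl group and C8 its hydrogen. C6-C8 and O9-C3 are the two bonds that form. C6-N1 drops to a single bond. C8-C3 is drawn triple on the left and double on the right, and the charges on N1 and O9 are gone.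

The saddle point and the minima on both sides were optimised at B3LYP-D3(BJ)/def2-SVP, and each of the other levels is a single point on those structures. How high is the barrier for these two molecules? How far does that number differ from one level to the next, and what becomes of the reaction energy?

Unless the sentence names something else, read every energy as electronic energy at B3LYP-D3(BJ)/def2-SVP in the gas phase and every barrier as measured from the separated molecules. Starting at the level that found the structures, the calculation gives a barrier of 5.3 kcal/mol in electronic energy above the separated molecules at B3LYP-D3(BJ)/def2-SVP in the gas phase. For the full step from left to right, the same level has a reaction energy that comes to -52.6 kcal/mol in electronic energy between the separate, relaxed molecules of the two sides at B3LYP-D3(BJ)/def2-SVP in the gas phase.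

I take the others in this order: M06-2X/6-31G(d), then M06-2X/6-311+G(d,p) with its other basis set, then ωB97M-V/def2-TZVP. The opening single point brings a barrier of 6.5 kcal/mol in electronic energy above the separated molecules at M06-2X/6-31G(d)//B3LYP-D3(BJ)/def2-SVP in the gas phase. With B3LYP-D3(BJ)/def2-SVP as the reference, M06-2X/6-31G(d)//B3LYP-D3(BJ)/def2-SVP gives a barrier, counted from the separated molecules, that is 1.2 kcal/mol higher, in electronic energy in the gas phase. The step as a whole now comes with a reaction energy that comes to -59.4 kcal/mol in electronic energy between the separate, relaxed molecules of the two sides at M06-2X/6-31G(d)//B3LYP-D3(BJ)/def2-SVP in the gas phase.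

Changing the basis set gives a barrier of 9.2 kcal/mol in electronic energy above the separated molecules at M06-2X/6-311+G(d,p)//B3LYP-D3(BJ)/def2-SVP in the gas phase. With B3LYP-D3(BJ)/def2-SVP as the reference, M06-2X/6-311+G(d,p)//B3LYP-D3(BJ)/def2-SVP gives a barrier, counted from the separated molecules, that is 3.9 kcal/mol higher, in electronic energy in the gas phase. Left to right, the step then shows a reaction energy that comes to -51.9 kcal/mol in electronic energy between the separate, relaxed molecules of the two sides at M06-2X/6-311+G(d,p)//B3LYP-D3(BJ)/def2-SVP in the gas phase.

The last single point yields a barrier of 10.0 kcal/mol in electronic energy above the separated molecules at ωB97M-V/def2-TZVP//B3LYP-D3(BJ)/def2-SVP in the gas phase. With B3LYP-D3(BJ)/def2-SVP as the reference, ωB97M-V/def2-TZVP//B3LYP-D3(BJ)/def2-SVP gives a barrier, counted from the separated molecules, that is 4.7 kcal/mol higher, in electronic energy in the gas phase. The whole step closes with a reaction energy that comes to -52.9 kcal/mol in electronic energy between the separate, relaxed molecules of the two sides at ωB97M-V/def2-TZVP//B3LYP-D3(BJ)/def2-SVP in the gas phase.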